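On the left stands `C[Se@:2](=[O:6])[C:3]1(c2ccco2)CC[CH2:5]1`, a cyclobutane whose ring carbon C3 bears two groups: a furan ring, joined through the carbon next to the furan oxygen, and a selenium atom, Se2. Se2 also bears a methyl group and a doubly bonded oxygen, O6. Next to C3 in the ring lies C5, a methylene carbon, and one of its hydrogens is H5. The whole step as drawn is `C[Se@:2](=[O:6])[C:3]1(c2ccco2)CC[CH2:5]1>>C[Se:2][OH:6].c1coc([C:3]2=[CH:5]CC2)c1`. The step drawn here, read from left to right, is a selenoxide syn elimination. H5 passes from C5 to O6: the H5-C5 bond breaks and the H5-O6 bond forms. The C3-Se2 bond breaks as well, and the selenium part comes away from the ring. At the saddle point the reacting atoms H5, C5, C3, Se2 and O6 form a ring of five atoms. Two molecules result. C5-C3 rises to a double bond, and the carbon product is a cyclobutene with the furan ring on C3 and one hydrogen on C5. Se2-O6 drops to a single bond, and Se2 now bears the methyl group and a hydroxyl group made of O6 and the former H5.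

Electronic energies in the gas phase, barriers from the reactant at its lowest located minimum; both levels on geometries from B3LYP-D3(BJ)/def2-SVP. From B3LYP-D3(BJ)/def2-SVP to B3LYP-D3(BJ)/def2-TZVP this step's barrier goes from 16.7 kcal/mol to 19.3 kcal/mol: by +2.6 kcal/mol. The moves of 151 steps computed alike in its class have the median +2.6 kcal/mol; between +1.6 kcal/mol and +3.2 kcal/mol fall eight of ten moves: this step lies inside that span. An estimate for a next step of the class computed alike: its barrier at B3LYP-D3(BJ)/def2-SVP and the class's median on top, 1.0 kcal/mol either way, for the barrier at B3LYP-D3(BJ)/def2-TZVP; eight of ten or more of the counted steps bear that out. This step's own barriers, 16.7 kcal/mol at B3LYP-D3(BJ)/def2-SVP and 19.3 kcal/mol at B3LYP-D3(BJ)/def2-TZVP, differ by 2.6 kcal/mol; once the median is added the distance is 0.0 kcal/mol (the sum: 19.3 kcal/mol): within the allowance. None of the 151 steps counted is this step. On the same geometries the more reliable ωB97M-V/def2-TZVP gives this step a barrier of 27.7 kcal/mol.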